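A: Start with the left side of `c1coc([N+:5]([BH3-:9])=[CH2:3])c1>>c1coc([N:5]([BH2:9])[CH3:3])c1`. N5 carries three groups: a furan ring, bound through the ring carbon next to the oxygen; a methylene end, C3, joined by a double bond; and boron, B9, with three hydrogens, one of them H9.

B: And the formal charges?

A: Plus on N5, minus on B9. On the right both are gone: B9 holds two hydrogens, C3 holds three, and the furan ring stays on N5. That ring has five atoms, one oxygen and four carbons, and it is drawn alike on both sides.

B: So which bonds must change?

A: H9-C3 forms and B9-H9 breaks, while C3-N5 drops to a single bond. C3 and B9 both sit on N5, so H9 passes between two neighbours of the same nitrogen.

B: What kind of step is that, and what exactly is treated?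

A: The step drawn here, read from left to right, is a hydride shift from boron to carbon in the Lewis adduct of a borane and an imine. The step starts from the Lewis adduct of the borane and the imine, and the B-N bond stays; the saddle point and the path are computed here for that adduct alone, in the gas phase.

B: Then three points are open: where the transition state lies, how high the climb is, and how far the two bonds have come at the transition state. On what footing do the numbers stand?

A: Here, energies are given in electronic energy at B3LYP-D3(BJ)/def2-SVP in the gas phase and a barrier is counted from the minimum at the reactant end of the path, unless something else is named. Likewise, the charges are IAO charges and the bond orders are of Wiberg's kind, in the IAO basis.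

B: Where does the transition state lie?

A: The transition state lies at 5% of the stretch of the path in which the bonds change. Watch H9 now: once 5% of the stretch of the path in which the bonds change lies behind, the electronic energy at B3LYP-D3(BJ)/def2-SVP in the gas phase has come to 28.4 kcal/mol above the minimum at the reactant end of the path; H9-C3 measures 2.07 Å (bond order 0.06), B9-H9 measures 1.24 Å (0.85).

B: How high is the climb?

A: Computed, the step has a barrier of 28.4 kcal/mol at B3LYP-D3(BJ)/def2-SVP in the gas phase, in electronic energy, above the minimum at the reactant end of the path. Beside it stands a barrier of 26.5 kcal/mol at ωB97M-V/def2-TZVP//B3LYP-D3(BJ)/def2-SVP in the gas phase, in electronic energy, above the minimum at the reactant end of the path.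

B: How far have the forming and breaking bonds come at the transition state?

A: Early or late is judged here by the bond orders: on average the two forming and breaking bonds have come 7% of their way at the transition state (early under 40%, late over 60%), which makes it early; the place on the way, in per cent of the stretch, is a second measure. Along the whole way, the path runs in one stage.

B: Where has H9 got to at a point past the saddle?

A: At H9 and C3, once 77% of the stretch of the path in which the bonds change lies behind, the electronic energy at B3LYP-D3(BJ)/def2-SVP in the gas phase has come to 5.8 kcal/mol above the minimum at the reactant end of the path; H9-C3 measures 1.14 Å (bond order 0.80), B9-H9 measures 1.75 Å (0.11). At 77% of that stretch the path is not yet at its end: the energy there lies 36.4 kcal/mol above the minimum at the product end of the path. The step has a -30.6 kcal/mol reaction energy at B3LYP-D3(BJ)/def2-SVP in the gas phase, in electronic energy, between the minima at the two ends of the path.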